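The problem as it is set concerns `C[CH:2](C)[C:5](=O)[NH2:8].[O:3]=[CH2:4]>>C[CH:2](C)[CH2:4][OH:3].O=[C:5]=[NH:8]`, in which the amide `CC(C)C(N)=O` and `C=O` give `CC(C)CO` and `N=C=O`. How high is the barrier, and what is the reaction energy? The energies are electronic energies at B3LYP-D3/TZVP in the gas phase, each side as the set optimised it, each molecule on its own: the energies and the saddle point come from the RGD1 data set, which assigned the saddle point to this reaction with a trained classifier and reports no path followed from it at a DFT level. Ours are the bond orders (Wiberg, IAO basis) and the IAO charges, at B3LYP-D3(BJ)/def2-SVP on the set's geometries.

The solution begins with the drawn structures. C2-C4 and O3-H8 form, while C2-C5 and H8-N8 break. The reacting atoms C2, C5, N8, H8, O3 and C4 form a ring of six atoms at the transition state. C2 is a saturated carbon that bears two methyl groups, and it exchanges its bond to C5 for a bond to C4. What remains to be asked is what this exchange costs and what the ring looks like at the saddle point.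

The forecaster reasoned that a saturated carbon has neither a pi system nor a lone pair to assist such an exchange. It reasoned that C2 would be stretched between its two carbon partners and would take on carbanion character. The bond between C2 and C5 was thought to be strong, and the barrier was expected to be high on that account. The forecaster pictured O3 becoming alkoxide-like under attack at C4, so that H8 should be drawn over to it by somewhat more than an even share. The exchange at carbon was expected to be the heavy motion, so the new carbon-carbon bond should be long at the saddle point.

For the energy, the calculation gives a 71.1 kcal/mol barrier above the separate reactants. The blind forecast of 74.0 kcal/mol for the barrier was 2.9 kcal/mol too high. The two sides differ by a -1.5 kcal/mol reaction energy. For the back reaction this goes with a reverse barrier above the separate products that comes to 72.6 kcal/mol.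

The geometry of the ring comes next: the optimised structure has 2.19 Å for C2-C4 and 1.13 Å for O3-H8 and 2.17 Å for C2-C5 and 1.36 Å for H8-N8 at the transition state. On the carbon-carbon contact: the forecast of 2.15 Å for C2-C4 was 0.04 Å too short, which counts as a hit. As to the hydrogen, the forecast of 1.25 Å for O3-H8 was 0.12 Å too long, which counts as a hit. In terms of bond order, on average the four forming and breaking bonds stand at 54% of their change in bond order, and the saddle point is central.

In short: a barrier of 71.1 kcal/mol above the separate reactants at B3LYP-D3/TZVP; a reaction energy of -1.5 kcal/mol at B3LYP-D3/TZVP.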